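Before any energy is trusted, what do the drawings themselves say? In `[CH2-:1][N+:8]#[C:6]C` the chain runs C6, N8, C1. C6 carries a methyl group and stands next to N8, the atom with the formal positive charge, while C1 is a methylene end with the formal negative charge. In `C/[CH:2]=[CH:4]/C=O` the double bond joins C2 and C4. C2 carries a methyl group, C4 carries the formyl group, and each of the two also keeps one hydrogen. So each partner has two unlike ends, and the drawing alone leaves open which end meets which.

Two ways of joining them exist. One, the formyl-bearing carbon at unsubstituted carbon path, joins C6 to C2 and C1 to C4 and ends in `C[C:6]1=[N:8][CH2:1][C@@H:4](C=O)[C@@H:2]1C`. Its rival, the formyl-bearing carbon at substituted carbon path, joins C6 to C4 and C1 to C2 and ends in `CC1=NC[C@@H](C)[C@@H]1C=O`. With labels on the reacting atoms, the two reactions are `C[C:6]#[N+:8][CH2-:1].C/[CH:2]=[CH:4]/C=O>>C[C:6]1=[N:8][CH2:1][C@@H:4](C=O)[C@@H:2]1C` and `C[C:6]#[N+:8][CH2-:1].C/[CH:2]=[CH:4]/C=O>>C[C:6]1=[N:8][CH2:1][C@@H:2](C)[C@@H:4]1C=O`. Each product has a five-membered ring. On both paths two new carbon-carbon bonds form, C2-C4 drops to a single bond, and C6-N8 drops from a triple to a double bond. The same atoms are at work on both sides of the fork, and only the pairing of the ends differs. Two things have to be known about each pairing: how high its saddle point lies, and how far its bonds have come there.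

What could be guessed from the structures alone? The forecaster reasoned that the dipole would bend at C6 and that its filled frontier orbital would be shared between C1 and C6. The forecaster thought that C6 would be the stronger donating end toward an electron-poor partner. The forecaster argued that the formyl group would pull density from the double bond and that the empty orbital would gather on C2. Joining C6 to C2 should then pair the largest lobes of the two partners. The small methylene end C1 would then meet C4, the carbon with the formyl group. The forecaster thought that the rival pairing would set the weaker sites against each other (a mistake, since on that ranking it joins each weaker site to a stronger one) and bring the methyl on C6 close to the formyl group on C4. The forecaster expected that the path joining C6 to C2 would have the lower barrier.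

Energies are given in electronic energy at ωB97M-V/def2-TZVP//B3LYP-D3(BJ)/def2-SVP in the gas phase, unless something else is named, and a barrier is counted from the separated molecules. On the barriers themselves, the blind forecast that the formyl-bearing carbon at unsubstituted carbon path would have the lower barrier does not hold: the barrier in electronic energy above the separated molecules at ωB97M-V/def2-TZVP//B3LYP-D3(BJ)/def2-SVP in the gas phase on the formyl-bearing carbon at substituted carbon path, 1.4 kcal/mol, and that on the formyl-bearing carbon at unsubstituted carbon path, 1.7 kcal/mol, are about the same.

A barrier says nothing yet about what the atoms are doing at the saddle point, and a sceptic wants that next. By bond order is meant the Wiberg bond order in the IAO basis, at B3LYP-D3(BJ)/def2-SVP. What has happened to the new bonds on the path that joins C6 to C2? C6-C2 has covered 25% of the way to its product bond order at the transition state of the formyl-bearing carbon at unsubstituted carbon path, and C1-C4 has covered 14% of the way to its product bond order. On average the two forming bonds stand at 20% of their change in bond order.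

And on the path that joins C6 to C4? C6-C4 has covered 12% of the way to its product bond order at the transition state of the formyl-bearing carbon at substituted carbon path, and C1-C2 has covered 25% of the way to its product bond order. On average the two forming bonds stand at 19% of their change in bond order.

Can the two saddle points be told apart by that mean share? The mean share of their change in bond order that the two forming bonds have made at the transition state of the formyl-bearing carbon at substituted carbon path, 19%, and that at the transition state of the formyl-bearing carbon at unsubstituted carbon path, 20%, are about the same. As for their place on the path, the transition state is early in both paths. Is the balance between the two new bonds the same on both sides of the fork? The synchronicity at the transition state of the formyl-bearing carbon at unsubstituted carbon path, 0.72, is larger than that at the transition state of the formyl-bearing carbon at substituted carbon path, 0.64.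

Do the products separate the paths? For the two five-membered rings, the reaction energy in electronic energy between the separate, relaxed molecules of the two sides at ωB97M-V/def2-TZVP//B3LYP-D3(BJ)/def2-SVP in the gas phase on the formyl-bearing carbon at substituted carbon path, -73.1 kcal/mol, and that on the formyl-bearing carbon at unsubstituted carbon path, -73.9 kcal/mol, are about the same.

How wide, then, is the gap between the two barriers? The barrier in electronic energy above the separated molecules at ωB97M-V/def2-TZVP//B3LYP-D3(BJ)/def2-SVP in the gas phase of the formyl-bearing carbon at unsubstituted carbon path and that of the formyl-bearing carbon at substituted carbon path lie 0.3 kcal/mol apart, which counts as about the same. The formyl-bearing carbon at substituted carbon path and the formyl-bearing carbon at unsubstituted carbon path lie too close to name a winner.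

How do the barriers read at the level used for the geometries? The barrier in electronic energy above the separated molecules at B3LYP-D3(BJ)/def2-SVP in the gas phase on the formyl-bearing carbon at substituted carbon path, -2.1 kcal/mol, and that on the formyl-bearing carbon at unsubstituted carbon path, -1.5 kcal/mol, are about the same.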